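What barrier does the step `C=C[NH+:8]([O-:3])[CH:6]=C>>C=C[NH:8][O:3][CH:6]=C` have in each of two calculations on one set of geometries, and where does that step stand in its class?

As drawn, N8 carries a formal positive charge, one hydrogen, the oxygen O3 with its formal negative charge, and two vinyl groups; C6 is the inner carbon of one of these vinyl groups, with one hydrogen and a double bond to a terminal methylene carbon. A class here gathers steps in which the same bonds change; in this step a carbon-oxygen bond forms and a carbon-nitrogen bond breaks; its fellow members are steps that start from one molecule, from a public data set, recomputed here. Membership goes by the changing bonds and by which of them share an atom, not by what else the molecule bears; the largest member has 10 non-hydrogen atoms.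

The reactant `C=C[NH+:8]([O-:3])[CH:6]=C` is an amine oxide, a neutral molecule with its two formal charges on adjacent atoms. O3 and C6 share no bond there, and both are attached to N8. Between the two structures, N8-C6 breaks and C6-O3 forms, so the vinyl group that holds C6 passes from N8 to O3. The new bond defines the product `C=C[NH:8][O:3][CH:6]=C`: O3 now links N8 and C6, C6 bears O3 in place of N8, and N8 bears its hydrogen, one vinyl group and O3, with the formal charges on N8 and O3 gone.

Barriers from the minimum at the reactant end of the path, in electronic energy, in the gas phase, on geometries optimised at B3LYP-D3(BJ)/def2-SVP. At B3LYP/def2-SVP this step's barrier is 26.7 kcal/mol, at B3LYP-D3(BJ)/def2-SVP 27.3 kcal/mol: a move by +0.6 kcal/mol. That move has a median of +0.8 kcal/mol in its class (145 steps computed alike) and runs from +0.2 kcal/mol to +1.2 kcal/mol in eight of ten: this step lies inside that span. For a next step computed alike expect the barrier at B3LYP-D3(BJ)/def2-SVP within 0.6 kcal/mol of its barrier at B3LYP/def2-SVP plus the class's median: the sum lay that near in eight of ten or more of the steps counted. This step's own barriers, 26.7 kcal/mol at B3LYP/def2-SVP and 27.3 kcal/mol at B3LYP-D3(BJ)/def2-SVP, differ by 0.6 kcal/mol; once the median is added the distance is 0.2 kcal/mol (the sum: 27.5 kcal/mol): within the allowance. The 145 steps counted include this step.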